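Here is the drawing in front of me: `O=C1O[CH2:8][C@@H:5]1[OH:4]>>O=C(O[CH3:8])[CH:5]=[O:4]`.

The forecaster thought of a fragmentation across four atoms. It pictured the hydroxyl hydrogen leaving its oxygen and landing on C8.

I read the drawing for myself before going on. On the left stands a four-membered ring made of the carbonyl carbon, the ring oxygen, C8 and C5. C5 carries the hydroxyl group, which is O4 with H4 on it. C8 is a methylene end, bonded to the ring oxygen and to C5. On the right the ring is open. C8 is now a methyl group on the ester oxygen. C5 is an aldehyde carbon attached to the ester carbonyl, and O4 is its oxygen. So C8-H4 forms. O4-H4 breaks. C5-C8 breaks. O4-C5 rises to a double bond. The reacting atoms O4, C5, C8 and H4 make a ring of four atoms at the transition state.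

The forecaster judged this arrangement cramped. It reasoned that H4 must pass from oxygen to carbon across a single bond. It argued that C8 would be detaching from C5 during that passage. It thought the overlap for the moving hydrogen would be poor. It expected C5-C8 to stretch before the new carbon-hydrogen bond could repay the cost. The forecaster reasoned that opening the four-membered ring should give some of that cost back. It reasoned that the new carbonyl at C5 should do the same. It still expected this closure of four centers to cost more than a typical pericyclic step. The forecaster inferred a figure for the barrier, and it inferred figures for O4-H4 and C5-C8 at the transition state. It reasoned that the hydrogen should be in mid-transfer with the carbonyl at C5 still unformed. It concluded that the transition state would be central.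

Now I turn to the calculation, one question at a time. How high is the climb? Energies are given in electronic energy at ωB97M-V/def2-TZVP//B3LYP-D3(BJ)/def2-SVP in the gas phase, unless something else is named, and a barrier is counted from the minimum at the reactant end of the path. On the geometries optimised at B3LYP-D3(BJ)/def2-SVP, the saddle point's and those of the minima on both sides, the barrier in electronic energy above the minimum at the reactant end of the path in the gas phase comes to 83.8 kcal/mol at B3LYP-D3(BJ)/def2-SVP, 86.3 kcal/mol at M06-2X/def2-TZVP and 86.1 kcal/mol at ωB97M-V/def2-TZVP. The blind forecast of 60.0 kcal/mol for the barrier in electronic energy above the minimum at the reactant end of the path at ωB97M-V/def2-TZVP//B3LYP-D3(BJ)/def2-SVP in the gas phase came out 26.1 kcal/mol too low.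

I settle the two ends of the step next. The overall balance comes to a 2.3 kcal/mol reaction energy in electronic energy between the minima at the two ends of the path at ωB97M-V/def2-TZVP//B3LYP-D3(BJ)/def2-SVP in the gas phase.

What moves at the top of the climb? The mode carries a single imaginary frequency of 2175i cm-1. C8-H4 makes up 56% of the stretching of the three forming and breaking bonds in the imaginary mode, and O4-H4 makes up 44% of the stretching of the three forming and breaking bonds in the imaginary mode. C5-C8 makes up 1% of the stretching of the three forming and breaking bonds in the imaginary mode.

I go through the bonds one by one. I begin with the bond that H4 leaves. The optimised structures give an O4-H4 distance of 0.97 Å at the reactant end of the path and an O4-H4 distance of 1.32 Å at the transition state. The forecast of 1.30 Å for O4-H4 came out 0.02 Å too short, which counts as a hit.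

Now the ring bond that opens. The calculation has a C5-C8 distance of 1.55 Å at the reactant end of the path, then a C5-C8 distance of 1.95 Å at the transition state. The forecast of 2.05 Å for C5-C8 came out 0.10 Å too long, which counts as a hit.

H4 still has a carbon to reach. For that contact I note a C8-H4 distance of 1.50 Å, then a C8-H4 distance of 1.10 Å at the product end of the path.

How far has each bond come? The bond orders are of Wiberg's kind, in the IAO basis and the charges are IAO charges, at B3LYP-D3(BJ)/def2-SVP. The three bonds in motion stand at C8-H4 with a bond order of 0.22 at the transition state, O4-H4 with a bond order of 0.25 and C5-C8 with a bond order of 0.43. The new carbonyl has O4-C5 with a bond order of 1.20.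

I check the atoms at the ends of the transfer. The oxygen has O4 with a charge of -0.50 e at the reactant end of the path, then O4 with a charge of -0.57 e at the transition state. The receiving carbon has C8 with a charge of -0.07 e at the reactant end of the path, then C8 with a charge of -0.22 e at the transition state. The travelling hydrogen has H4 with a charge of 0.35 e at the reactant end of the path, then H4 with a charge of 0.39 e at the transition state.

Back to the bonds, one at a time. C8-H4 has covered 23% of the way to its product bond order. O4-H4 has covered 71% of the way to its product bond order. C5-C8 has covered 55% of the way to its product bond order.

Now the overall position. The step has a synchronicity of 0.73 at the transition state. The three forming and breaking bonds have made 50% of their change in bond order on average at the transition state. The blind forecast that the transition state would be central holds: this is a central transition state.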